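`C[Si](C)(C)/[CH:2]=[CH:8]/[CH2:3][O:1][C:7](C)=[NH:4]`

Bonds to settle: N4-C2 and O1-C3, in `C[Si](C)(C)/[CH:2]=[CH:8]/[CH2:3][O:1][C:7](C)=[NH:4]>>C[Si](C)(C)[C@@H:2]([NH:4][C:7](C)=[O:1])[CH:8]=[CH2:3]`. The step drawn here, read from left to right, is a [3,3]-sigmatropic rearrangement of an allylic imidate to an amide (the Overman type). The reactant is an imidate: C7 carries a methyl group, a double bond to N4 and a single bond to O1, and N4 bears one hydrogen. O1 is joined to C3, a methylene carbon. C3 is bonded to C8, and C8 is double-bonded to C2. C2 bears a trimethylsilyl group, attached through silicon, and one hydrogen. N4-C2 forms and O1-C3 breaks. C7-O1 rises to a double bond, and N4-C7 drops to a single bond. C3-C8 rises to a double bond, and C8-C2 drops to a single bond. In the product, C2 is a stereocentre, drawn with one configuration, and its four partners are silicon, hydrogen, N4 and C8. C8 and C3 make up a vinyl group, with C3 as its methylene end. N4 is the amide nitrogen, bonded to C7 and C2, and O1 is the carbonyl oxygen on C7. At the saddle point the reacting atoms form a ring of six atoms, a chair. The level is B3LYP-D3(BJ)/def2-SVP throughout, and the kind of energy is electronic; a barrier is counted from the reactant at its lowest located minimum; every structure stays as optimised in the gas phase; a solvent model changes the energy alone. For this step the calculation gives a barrier of 34.8 kcal/mol in the gas phase and of 32.8 kcal/mol in a conductor-like polarizable continuum model of acetonitrile; the shift with the change of medium is -2.0 kcal/mol. Taking the 395 counted steps of the class together, the median of the shifts is -1.9 kcal/mol, and -3.3 kcal/mol to -0.4 kcal/mol is the span of eight in ten; this step belongs to those counted and lies within that span. When a further step of the class is taken up, its barrier in the gas phase less 1.9 kcal/mol stands for the one in the conductor-like model of acetonitrile, in most cases within 1.5 kcal/mol (so far does the span reach from its median); the margin speaks of the shift alone and leaves open whether the continuum model is right; with 1.5 kcal/mol of margin on 1.9 kcal/mol, eight cases of ten share the sign of the shift, while its size runs from -3.3 kcal/mol to -0.4 kcal/mol. Worked through for this step, 34.8 kcal/mol less 1.9 kcal/mol equals 32.9 kcal/mol, beside 32.8 kcal/mol computed in the conductor-like model of acetonitrile; the two lie 0.1 kcal/mol apart, inside the margin; had nothing been taken off, 2.0 kcal/mol would lie between the two.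

How often such an estimate holds was counted on some computed cases of the class; for further cases it may hold less often.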